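Two bonds are at stake in `C[C:1](C)([C:4]#[CH:8])[O:5][S@@:7](=O)c1ccncc1>>C[C:1](C)=[C:4]=[CH:8][S:7](=O)(c1ccncc1)=[O:5]`: C8-S7 forms and C1-O5 breaks. C1 carries two methyl groups, the oxygen O5 and the alkyne carbon C4. C4 is triply bonded to C8, the terminal carbon of the alkyne, which bears one hydrogen. O5 is the link between C1 and the sulfur S7, and S7 holds, besides O5, a second oxygen and a pyridine ring. In the reactant S7 is thus bonded to one carbon and two oxygens; in the product it is bonded to two carbons, the ring carbon and C8, and two oxygens. O5 stays on S7 alone, and C1, C4 and C8 are joined by two double bonds in a row. The step drawn here, read from left to right, is a [2,3] rearrangement of a propargyl sulfinate to an allenyl sulfone. In the drawing, C4-C1 rises to a double bond, O5-S7 rises to a double bond and the triple bond C8-C4 becomes a double bond. The reacting atoms C1, C4, C8, S7 and O5 form a ring of five atoms at the transition state.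

Throughout, energies are given in electronic energy at B3LYP-D3(BJ)/def2-SVP in the gas phase and a barrier is counted from the minimum at the reactant end of the path, unless something else is named. In the same way, charges are IAO charges and bond orders are Wiberg bond orders in the IAO basis.

Where does the transition state lie? The transition state comes at 39% of the stretch of the path in which the bonds change. Bond orders give a second reading: the two forming and breaking bonds have made 45% of their change in bond order at the transition state, on average: by that measure (under 40% early, over 60% late) it is central; where it lies on the way, in per cent of the stretch, is another measure. How far apart do C8 and S7 stand there, and C1 and O5? At 39% of the stretch of the path in which the bonds change, the electronic energy at B3LYP-D3(BJ)/def2-SVP in the gas phase is 29.7 kcal/mol above the minimum at the reactant end of the path, with C8-S7 at 2.40 Å (bond order 0.26), C1-O5 at 1.95 Å (0.40). The climb to that point comes out as a barrier of 29.7 kcal/mol above the minimum at the reactant end of the path, in electronic energy at B3LYP-D3(BJ)/def2-SVP in the gas phase. Beside it stands a barrier of 30.4 kcal/mol above the minimum at the reactant end of the path, in electronic energy at ωB97M-V/def2-TZVP//B3LYP-D3(BJ)/def2-SVP in the gas phase.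

Which of the two bonds has come further at the transition state? At the transition state, C1-O5 is further along than C8-S7. Do C8-S7 and C1-O5 change together or one after the other? Along the path C1-O5 changes before C8-S7. How far along the stretch does each bond reach the middle of its change? C1-O5 has made half of its change by 36% of the stretch of the path in which the bonds change, and C8-S7 has made half of its change by 53% of that stretch. For the path as a whole, along the path the bonds change in one stage.

The same four atoms, C8, S7, C1 and O5, are worth reading once more in the stretch that remains: at 99% of the stretch of the path in which the bonds change, the electronic energy at B3LYP-D3(BJ)/def2-SVP in the gas phase is 12.2 kcal/mol above the minimum at the reactant end of the path, with C8-S7 at 1.87 Å (bond order 0.70), C1-O5 at 2.44 Å (0.05). From the point at 99% of that stretch the energy has 13.8 kcal/mol yet to fall to the minimum at the product end of the path. The step has a -1.6 kcal/mol reaction energy between the minima at the two ends of the path, in electronic energy at B3LYP-D3(BJ)/def2-SVP in the gas phase. Oxidised sulfur needs a larger basis than def2-SVP. On the same geometries the more reliable ωB97M-V/def2-TZVP gives this step a reaction energy of -13.0 kcal/mol.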